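Let us put on the board what the forecaster could see, and what not. It had the two reactants, `C[NH:5][C:6]#N` and `C/[CH:3]=[CH:2]/N`, the product `C[C@H:3]([C:6]#N)[C@H:2](N)[NH:5]C`, and the list of bonds that change. It had no number from any calculation. From the drawings alone we read this much: C6-C3 forms, N5-C2 forms, N5-C6 breaks, and C2-C3 drops to a single bond. The four reacting atoms make a ring of four at the transition state. C2 carries an amino group, C3 a methyl group, and C6 is the carbon of the cyano group.

Now the reasoning. The forecaster reasoned that a four-centre addition should be costly, since the orbitals of the breaking single bond and of the double bond would overlap poorly. The forecaster argued that the amino group on C2 would push electron density onto C3, so that C3 should be the carbon that attacks C6. It reasoned that positive character on C2 would be steadied by the amino group, and that negative character would gather on N5. The forecaster concluded that this separation of charge should let C6-C3 run ahead of N5-C2. For the barrier, the forecaster thought that the polarisation should bring the cost below that of an unpolarised four-centre addition. It expected the cost to remain large all the same, because a nitrogen-carbon single bond would have to break and the separated charges would have no solvent to help them. With one new bond advanced and the other long, the forecaster judged that the transition state should be central.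

We turn to the geometry at the saddle point. The calculation gives lengths of 1.60 Å for C6-C3 and 2.12 Å for N5-C2 and 1.54 Å for N5-C6 at the transition state. To ask how much bonding sits in those distances we need a convention: by bond order is meant the Wiberg bond order in the IAO basis, by charge the IAO charge, at B3LYP-D3(BJ)/def2-SVP on the data set's geometries. On the two new bonds: the bond order of N5-C2 at the transition state, 0.38, is smaller than that of C6-C3, 0.79. On how far each has come: C6-C3 has made 76% of its change in bond order at the transition state, and N5-C2 has made 38% of its change in bond order. For the breaking bond, N5-C6 has made 35% of its change in bond order. Over all three, the three forming and breaking bonds have made 50% of their change in bond order on average. The calculation also gives a synchronicity of 0.74 at the transition state. The charges on the ring atoms come out as -0.17 e on C3 at the transition state and 0.09 e on C2, with -0.35 e on N5.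

How high does this saddle point stand? A word on the energies: what follows is electronic energy at B3LYP-D3/TZVP in the gas phase wherever nothing else is named, with each barrier counted from the separate reactants, each as the data set optimised it on its own. Bond orders and charges are ours, at B3LYP-D3(BJ)/def2-SVP on the geometries of the RGD1 data set; the energies are that set's own, at B3LYP-D3/TZVP; the set assigned the saddle point to this reaction with a trained classifier, and it reports no path followed from it at a DFT level. The calculation gives a barrier of 41.8 kcal/mol in electronic energy at B3LYP-D3/TZVP in the gas phase (above the separate reactants, each as the data set optimised it on its own). For the two sides it gives a reaction energy of -20.4 kcal/mol in electronic energy at B3LYP-D3/TZVP in the gas phase (between the molecules of the two sides, each as the data set optimised it on its own). For the way back it gives a 62.2 kcal/mol reverse barrier in electronic energy at B3LYP-D3/TZVP in the gas phase (above the product as the data set optimised it on its own).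

Now we go down the board item by item. On the barrier: the blind forecast of 42.0 kcal/mol for the barrier in electronic energy at B3LYP-D3/TZVP in the gas phase (above the separate reactants, each as the data set optimised it on its own) lies 0.2 kcal/mol over the calculated value and counts as a hit. On the position of the transition state: the blind forecast that the transition state would be central holds: the transition state is central. On the carbon-carbon distance: the blind forecast of 2.05 Å for C6-C3 at the transition state is 0.45 Å longer than the calculated value. On the nitrogen-carbon distance: the forecast of 2.35 Å for N5-C2 is 0.23 Å longer than the calculated value.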